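`FC(F)(F)/[CH:5]=[CH:4]/[CH:3]=[CH2:6].FC[CH:8]=[O:7]`

Which ring of atoms carries the bond changes when this trifluoromethyl diene meets an aldehyde, and what else varies along with the barrier from one aldehyde to the next?

Let us take the ring, since everything else hangs on it. Six reacting atoms make it up in all four members: C5, C4, C3, C6, O7 and C8. Here is the fluoro member as drawn: `FC(F)(F)/[CH:5]=[CH:4]/[CH:3]=[CH2:6].FC[CH:8]=[O:7]>>FC[C@H:8]1[C@@H:5](C(F)(F)F)[CH:4]=[CH:3][CH2:6][O:7]1`. Read the labels around the ring and you can see that two bonds form. C5-C8 joins the diene carbon bearing the trifluoromethyl group to the aldehyde carbon, and C6-O7 joins the methylene end of the diene to the aldehyde oxygen. Around the ring, C5-C4 drops to a single bond, C3-C6 drops to a single bond, C8-O7 drops to a single bond, and C4-C3 rises to a double bond. The result is a ring with one oxygen and one carbon-carbon double bond, `FC[C@@H]1OCC=C[C@@H]1C(F)(F)F`.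

Now, what differs between the members? The diene `C=C/C=C/C(F)(F)F` stays the same throughout, and the variation sits on the aldehyde, in the group attached to C8. In all four aldehydes a methylene carbon stands next to C8. In the fluoro member, `O=CCF`, that carbon carries a fluorine directly. In the 4-bromophenyl member `O=CCc1ccc(Br)cc1`, the 4-fluorophenyl member `O=CCc1ccc(F)cc1` and the pentafluorophenyl member `O=CCc1c(F)c(F)c(F)c(F)c1F`, it carries a benzene ring. That gives two groups as drawn: one member with its halogen on the methylene carbon, and three with their halogens on a ring. Among those three, the 4-bromophenyl and 4-fluorophenyl members have one halogen, opposite the methylene, and the pentafluorophenyl member has fluorine on all five remaining ring carbons.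

Three questions are open from here. How high is each barrier? Does the reaction energy vary along with it? And what do the transition states look like?

Let us start with the energies: the level is ωB97M-V/def2-TZVP//B3LYP-D3(BJ)/def2-SVP in the gas phase, the energies are given in electronic energy and a barrier is counted from the separated molecules, unless something else is named. The barrier in electronic energy above the separated molecules at ωB97M-V/def2-TZVP//B3LYP-D3(BJ)/def2-SVP in the gas phase for the 4-bromophenyl member, 22.2 kcal/mol, is lower than that for the fluoro member, 23.6 kcal/mol. Turning to the two other aldehydes with a ring, the barrier in electronic energy above the separated molecules at ωB97M-V/def2-TZVP//B3LYP-D3(BJ)/def2-SVP in the gas phase for the 4-fluorophenyl member, 22.8 kcal/mol, and that for the pentafluorophenyl member, 23.2 kcal/mol, are about the same. Across the four members the calculation spans a range of 1.4 kcal/mol between the lowest and the highest value of the barrier in electronic energy above the separated molecules at ωB97M-V/def2-TZVP//B3LYP-D3(BJ)/def2-SVP in the gas phase in the series.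

Does the reaction energy vary along with those barriers? For the closed ring, in rising order of the reaction energy in electronic energy between the separate, relaxed molecules of the two sides at ωB97M-V/def2-TZVP//B3LYP-D3(BJ)/def2-SVP in the gas phase: the fluoro member, -28.4 kcal/mol; the pentafluorophenyl member, -27.3 kcal/mol, and the 4-bromophenyl member, -27.0 kcal/mol, and the 4-fluorophenyl member, -26.4 kcal/mol, about the same.

Next, where do the two new bonds stand at the saddle point? The charges are IAO charges and the bond orders are of Wiberg's kind, in the IAO basis, at B3LYP-D3(BJ)/def2-SVP. In the calculation, the transition state is central in all four members. The optimised structures have C5-C8 at 2.09 Å and C6-O7 at 1.98 Å at the transition state of the fluoro member, then C5-C8 at 2.08 Å and C6-O7 at 1.99 Å at the transition state of the 4-bromophenyl member. Beside these stand C5-C8 at 2.08 Å and C6-O7 at 1.98 Å at the transition state of the 4-fluorophenyl member, then C5-C8 at 2.10 Å and C6-O7 at 1.95 Å at the transition state of the pentafluorophenyl member.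

And the aldehyde oxygen, the atom that receives the new bond from C6? The computed charges are -0.43 e on O7 at the transition state of the fluoro member and -0.44 e on O7 at the transition state of the 4-bromophenyl member. Beside them stand -0.44 e on O7 at the transition state of the 4-fluorophenyl member and -0.42 e on O7 at the transition state of the pentafluorophenyl member.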